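In `CCC[C:2]1=[CH:8][C@@:1](C)([C:3](=O)OC)[CH:4]=[CH:5]1>>CCC[C:2]1=[CH:5][CH:4]=[C:1](C)[C@@H:8]1[C:3](=O)OC`, the bond C3-C8 has to form and the bond C3-C1 has to break. The ring has five members in both structures: C1, C8, C2, C5 and C4. In the reactant, C1 carries a methyl group and, through C3, the ester group; C2 carries the propyl chain; and C8, C4 and C5 each carry one hydrogen. In the product, the ester group stands on C8, which keeps its hydrogen, and C1 carries the methyl group alone. Inside the ring, C8-C2 drops to a single bond, C5-C4 drops to a single bond, C1-C4 rises to a double bond and C2-C5 rises to a double bond. As drawn, from left to right, this step is a [1,5]-sigmatropic shift of an acyl group around a cyclopentadiene ring.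

How high is the saddle point of this shift, and what exactly does a quoted barrier refer to? How does that number respond when the level changes on the same geometries? Where does the path end, relative to where it began?

For the energies of this paragraph, barriers are counted from the reactant at its lowest located minimum; unless something else is named they are given in electronic energy, in the gas phase, at ωB97M-V/def2-TZVP//B3LYP-D3(BJ)/def2-SVP. Counted that way, the shift has a barrier of 30.6 kcal/mol in electronic energy above the reactant at its lowest located minimum at ωB97M-V/def2-TZVP//B3LYP-D3(BJ)/def2-SVP in the gas phase. Side by side, on the geometries optimised at B3LYP-D3(BJ)/def2-SVP, the saddle point's and those of the minima on both sides, the barrier in electronic energy above the reactant at its lowest located minimum in the gas phase comes to 27.1 kcal/mol at B3LYP-D3(BJ)/def2-SVP, 29.2 kcal/mol at B3LYP-D3(BJ)/def2-TZVP, 26.9 kcal/mol at PBE0-D3(BJ)/def2-TZVP, 30.0 kcal/mol at ωB97X-D/def2-TZVP and 30.6 kcal/mol at ωB97M-V/def2-TZVP.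

The shifts can be read against the level of the optimisation itself. The first comparison keeps the functional of the optimisation, and set against B3LYP-D3(BJ)/def2-SVP, B3LYP-D3(BJ)/def2-TZVP//B3LYP-D3(BJ)/def2-SVP raises the barrier, counted from the reactant at its lowest located minimum, by 2.1 kcal/mol, both in electronic energy in the gas phase. Next in the row, set against B3LYP-D3(BJ)/def2-SVP, PBE0-D3(BJ)/def2-TZVP//B3LYP-D3(BJ)/def2-SVP moves the barrier, counted from the reactant at its lowest located minimum, by 0.2 kcal/mol, which counts as about the same, both in electronic energy in the gas phase. Last in the row, set against B3LYP-D3(BJ)/def2-SVP, ωB97X-D/def2-TZVP//B3LYP-D3(BJ)/def2-SVP raises the barrier, counted from the reactant at its lowest located minimum, by 2.9 kcal/mol, both in electronic energy in the gas phase.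

Where does the step lead? The shift has a reaction energy in electronic energy between the minima at the two ends of the path at B3LYP-D3(BJ)/def2-SVP in the gas phase that comes to -5.5 kcal/mol. The same path has a reaction energy in electronic energy between the minima at the two ends of the path at ωB97M-V/def2-TZVP//B3LYP-D3(BJ)/def2-SVP in the gas phase that comes to -3.7 kcal/mol.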